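In `Cl[C:6]1=[CH:9]CC[CH:1]=[CH:3]1.C[C:5]#[C:8]C=O>>C[C:5]1=[C:8](C=O)[C@H:1]2CC[C@@H:9]1[C:6](Cl)=[CH:3]2`, two bonds have to be made, C9-C5 and C1-C8, and they tie the ring carbons of `Cl[C:6]1=[CH:9]CC[CH:1]=[CH:3]1` to the alkyne carbons of `C[C:5]#[C:8]C=O`. The drawing marks no bond as broken. Around the new bonds the multiple bonds shift: C9-C6 drops to a single bond, C3-C1 drops to a single bond, C6-C3 rises to a double bond, and C5-C8 passes from a triple to a double bond. Chlorine stands on C6, a methyl group on C5 and an aldehyde group on C8. In the product C1 and C9 are joined by three bridges: two methylene carbons, the pair C8 and C5, and the pair C3 and C6. At the transition state the reacting atoms form a ring of six atoms. How high is the barrier of this step? In which kind of energy is that height quoted, and from which starting point is it counted?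

The step drawn here, read from left to right, is a Diels-Alder reaction with an alkyne as the dienophile. Turning an acyl group about its bond to the alkyne carbon can give more than one saddle point, and only one of them is given here, so its barrier is not shown to be the lowest; a check of eight reactions of amide, aldehyde, trifluoromethyl ketone and diester alkynes (b3lyp-d3bj with def2-svp, up to five starts each) found two to four, the two lowest about the same in height on six, close on two.

One saddle point can carry several correct numbers, and a convention has to be named before any of them. The level is ωB97M-V/def2-TZVP//B3LYP-D3(BJ)/def2-SVP in the gas phase, the energies are given in electronic energy and a barrier is counted from the separated molecules, unless something else is named. On that convention the step carries a 19.4 kcal/mol barrier at ωB97M-V/def2-TZVP//B3LYP-D3(BJ)/def2-SVP in the gas phase, in electronic energy, above the separated molecules. Next in the sequence of energies comes a 21.2 kcal/mol barrier at ωB97M-V/def2-TZVP//B3LYP-D3(BJ)/def2-SVP in the gas phase, in electronic energy with zero-point energy, above the separated molecules. Behind it stands a 20.4 kcal/mol barrier at ωB97M-V/def2-TZVP//B3LYP-D3(BJ)/def2-SVP in the gas phase, in enthalpy, above the separated molecules. The same saddle point then shows a 35.1 kcal/mol barrier at ωB97M-V/def2-TZVP//B3LYP-D3(BJ)/def2-SVP in the gas phase, in free energy (harmonic, 1 atm), above the separated molecules.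

The treatment of low modes after Grimme gives each vibration an entropy between that of a harmonic oscillator and that of a free rotor, closer to the rotor the softer the vibration, while zero-point energy and enthalpy stay harmonic. With that treatment the step shows a 35.2 kcal/mol barrier at ωB97M-V/def2-TZVP//B3LYP-D3(BJ)/def2-SVP in the gas phase, in free energy (low modes after Grimme, 1 atm), above the separated molecules. The standard state is the remaining choice among the kinds of energy. The harmonic count then comes to a 33.3 kcal/mol barrier at ωB97M-V/def2-TZVP//B3LYP-D3(BJ)/def2-SVP in the gas phase, in free energy (harmonic, 1 M), above the separated molecules. The count after Grimme comes to a 33.3 kcal/mol barrier at ωB97M-V/def2-TZVP//B3LYP-D3(BJ)/def2-SVP in the gas phase, in free energy (low modes after Grimme, 1 M), above the separated molecules.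

Up to this point every number has had one zero. The two partners also form a complex at the reactant end of the path, and that minimum is a starting point of its own. This second zero gives a 25.7 kcal/mol barrier at ωB97M-V/def2-TZVP//B3LYP-D3(BJ)/def2-SVP in the gas phase, in electronic energy, above the complex of the two partners. Its counterpart among the free energies is a 29.8 kcal/mol barrier at ωB97M-V/def2-TZVP//B3LYP-D3(BJ)/def2-SVP in the gas phase, in free energy (harmonic, 1 atm), above the complex of the two partners. Counted from the complex of the two partners the barrier in electronic energy at B3LYP-D3(BJ)/def2-SVP in the gas phase is 9.4 kcal/mol higher than counted from the separated molecules. The depth of the complex is no sharp number here: in a double-zeta basis close partners borrow each other's basis functions, and that lowers both the complex and the transition state by a few kcal/mol against the separated molecules.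

What remains is where the step leads. The path has a -47.2 kcal/mol reaction energy at B3LYP-D3(BJ)/def2-SVP in the gas phase, in electronic energy, between the minima at the two ends of the path. The path has a -49.4 kcal/mol reaction energy at ωB97M-V/def2-TZVP//B3LYP-D3(BJ)/def2-SVP in the gas phase, in electronic energy, between the minima at the two ends of the path.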